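`CC(=O)O[C:4](/[CH:7]=[N:8]/C)=[C:3](\C)[CH3:2]`

An acetoxy group sits on C4, next to the imine carbon C7; N8 carries a methyl group, and C3 carries two methyl groups, of which C2 holds the hydrogen H2. The step as drawn is `CC(=O)O[C:4](/[CH:7]=[N:8]/C)=[C:3](\C)[CH3:2]>>CC(=O)O/[C:4](=[CH:7]/[NH:8]C)[C:3](C)=[CH2:2]`. As drawn, from left to right, this step is a [1,5] sigmatropic shift of hydrogen from a methyl group, cis to the imine carbon and facing the lone pair of nitrogen, to the nitrogen of a 1-azadiene, giving a dienamine. H2-C2 breaks and H2-N8 forms. C2-C3 rises to a double bond, C3-C4 drops to a single bond, C4-C7 rises to a double bond and C7-N8 drops to a single bond. The drawn product is `[CH2:2]=[C:3](C)/[C:4](=[CH:7]\[NH:8]C)OC(C)=O`, in which N8 carries the former H2 and its methyl group, and C2 is a methylene end.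

From these structures one would expect no intermediate along the way, and no charge separation should be needed. The forecaster therefore expected a path in one stage. The forecaster reasoned that the acetoxy and methyl groups would give the hydrogen little help on its passage. It reasoned that an imine nitrogen would accept the hydrogen more willingly than a carbon end would. The forecaster concluded that a nitrogen end should lower the barrier somewhat against a carbon end. The two bonds to H2 were expected to change simultaneously. The transition state should stand near the midpoint of the path.

Barriers are counted from the minimum at the reactant end of the path; unless something else is named they are given in electronic energy, in the gas phase, at B3LYP-D3(BJ)/def2-SVP. Throughout, by bond order is meant the Wiberg bond order in the IAO basis. For H2 on its way from C2 to N8, at 27% of the stretch of the path in which the bonds change the electronic energy at B3LYP-D3(BJ)/def2-SVP in the gas phase is 20.5 kcal/mol above the minimum at the reactant end of the path, with H2-N8 at 1.56 Å (bond order 0.20), H2-C2 at 1.19 Å (0.71).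

Where does the transition state lie on this stretch? The transition state comes at 42% of the stretch of the path in which the bonds change. The blind forecast that the transition state would be central holds: judged by how far the bond changes have come at the transition state, 52% on average (under 40% early, over 60% late), the transition state is central; the per cent of the stretch says where it lies on the way, which is another measure.

The height of the transition state comes out as a 30.8 kcal/mol barrier in electronic energy above the minimum at the reactant end of the path at ωB97M-V/def2-TZVP//B3LYP-D3(BJ)/def2-SVP in the gas phase. Beside it stands a 27.1 kcal/mol barrier in electronic energy above the minimum at the reactant end of the path at B3LYP-D3(BJ)/def2-SVP in the gas phase. The blind forecast of 33.0 kcal/mol for the barrier in electronic energy above the minimum at the reactant end of the path at B3LYP-D3(BJ)/def2-SVP in the gas phase came out 5.9 kcal/mol too high.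

Turning to the bonds H2-C2 and H2-N8, the blind forecast that the two bonds would change together along the path is left without a verdict here. As for the shape of the profile, the forecast that the path would run in one stage holds: the path runs in one stage.

Next along the path, H2 lies between N8 and C2: at 77% of the stretch of the path in which the bonds change the electronic energy at B3LYP-D3(BJ)/def2-SVP in the gas phase is 15.4 kcal/mol above the minimum at the reactant end of the path, with H2-N8 at 1.03 Å (bond order 0.80), H2-C2 at 1.81 Å (0.09). At 77% of that stretch the path is not yet at its end: the energy there lies 10.4 kcal/mol above the minimum at the product end of the path. The step has a reaction energy of 5.0 kcal/mol in electronic energy between the minima at the two ends of the path at B3LYP-D3(BJ)/def2-SVP in the gas phase.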